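On the board we have `[CH2:7]=[N+:3]=[N-:2].C[C:5]#[C:9]c1ccccc1>>C[C:5]1=[C:9](c2ccccc2)[N:2]=[N:3][CH2:7]1`. Let us read it slowly. C5 carries a methyl group and C9 carries a phenyl ring, and these two carbons share the triple bond. In the other molecule, C7 is a methylene end bonded to N3, and N2 is the terminal nitrogen. As drawn, from left to right, this step is a 1,3-dipolar cycloaddition of a diazo compound to an alkyne. We see two bonds form, C7-C5 and N2-C9, and the product is a ring of five atoms. In that ring C7-N3 drops to a single bond, and C5-C9 ends as a double bond.

What should the step cost, and what should it release? The forecaster reasoned that the two new sigma bonds and the double bonds of the ring should outweigh the alkyne pi bond and the stabilisation lost from the dipole. The forecaster thought that conjugation of the phenyl group with the new ring double bond would help. The forecaster reasoned that the alkyne had no activating substituent and that the frontier orbital gap would be moderately large. It expected the methyl and phenyl groups at the two alkyne ends to raise the cost of the concerted geometry. A further cost should come from bending the linear alkyne and the linear dipole.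

Now we turn to the calculation. Here the level is ωB97M-V/def2-TZVP//B3LYP-D3(BJ)/def2-SVP in the gas phase, energies are told in electronic energy and a barrier is measured from the separated molecules, save where something else is named. For the bare electronic energy the calculation gives a barrier of 19.5 kcal/mol in electronic energy above the separated molecules at ωB97M-V/def2-TZVP//B3LYP-D3(BJ)/def2-SVP in the gas phase. The blind forecast of 15.0 kcal/mol for the barrier in electronic energy above the separated molecules at ωB97M-V/def2-TZVP//B3LYP-D3(BJ)/def2-SVP in the gas phase was 4.5 kcal/mol too low.

Let us walk through the kinds of energy from there. With zero-point energy in the count, we have a barrier of 20.9 kcal/mol in electronic energy with zero-point energy above the separated molecules at ωB97M-V/def2-TZVP//B3LYP-D3(BJ)/def2-SVP in the gas phase. Enthalpy brings a barrier of 20.2 kcal/mol in enthalpy above the separated molecules at ωB97M-V/def2-TZVP//B3LYP-D3(BJ)/def2-SVP in the gas phase. Moving on to free energy, we reach a barrier of 32.8 kcal/mol in free energy (harmonic, 1 atm) above the separated molecules at ωB97M-V/def2-TZVP//B3LYP-D3(BJ)/def2-SVP in the gas phase. The treatment of low modes after Grimme gives each vibration an entropy between that of a harmonic oscillator and that of a free rotor, closer to the rotor the softer the vibration, while zero-point energy and enthalpy stay harmonic. Free energy with that treatment comes to a barrier of 33.0 kcal/mol in free energy (low modes after Grimme, 1 atm) above the separated molecules at ωB97M-V/def2-TZVP//B3LYP-D3(BJ)/def2-SVP in the gas phase. The standard state is the next thing we change. At the molar standard state we have a barrier of 31.0 kcal/mol in free energy (harmonic, 1 M) above the separated molecules at ωB97M-V/def2-TZVP//B3LYP-D3(BJ)/def2-SVP in the gas phase. With the Grimme treatment there we have a barrier of 31.1 kcal/mol in free energy (low modes after Grimme, 1 M) above the separated molecules at ωB97M-V/def2-TZVP//B3LYP-D3(BJ)/def2-SVP in the gas phase.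

Up to here we count from the separated molecules. From a second zero we read a barrier of 23.2 kcal/mol in electronic energy above the complex of the two partners at ωB97M-V/def2-TZVP//B3LYP-D3(BJ)/def2-SVP in the gas phase. At the molar standard state, that zero gives a barrier of 27.3 kcal/mol in free energy (harmonic, 1 M) above the complex of the two partners at ωB97M-V/def2-TZVP//B3LYP-D3(BJ)/def2-SVP in the gas phase. How far apart do the two zeros lie? Counted from the complex of the two partners the barrier in electronic energy at B3LYP-D3(BJ)/def2-SVP in the gas phase is 4.9 kcal/mol higher than counted from the separated molecules. One caution: in a basis of this size each partner borrows the other's basis functions once the two are close, which lowers the complex and the transition state by a few kcal/mol against the separated molecules (basis-set superposition).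

Now we follow the path down to the ring, `CC1=C(c2ccccc2)N=NC1`. We find a reaction energy of -55.1 kcal/mol in electronic energy between the separate, relaxed molecules of the two sides at ωB97M-V/def2-TZVP//B3LYP-D3(BJ)/def2-SVP in the gas phase. The blind forecast of -45.0 kcal/mol for the reaction energy in electronic energy between the separate, relaxed molecules of the two sides at ωB97M-V/def2-TZVP//B3LYP-D3(BJ)/def2-SVP in the gas phase was 10.1 kcal/mol too high. The path shows a reaction energy of -51.4 kcal/mol in electronic energy between the minima at the two ends of the path at ωB97M-V/def2-TZVP//B3LYP-D3(BJ)/def2-SVP in the gas phase. The calculation also has a reaction energy of -47.8 kcal/mol in electronic energy between the minima at the two ends of the path at B3LYP-D3(BJ)/def2-SVP in the gas phase.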